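The forecaster reasoned from the two ketenes that the end carbon of one should act as the nucleophile and attack the strongly electrophilic central carbon of the other. As drawn, from left to right, this step is a [2+2] cycloaddition of two ketenes to a 4-alkylidene beta-lactone (the diketene type). Partner A is `CCC(C)=[C:1]=[O:7]`, which bears C1 and O7, and partner B is `C[C:5](F)=[C:8]=O`, which bears C5 and C8.

Read the drawing before anything else. C1 is the central carbon of partner A, double-bonded to O7 on one side and on the other to the carbon that carries the ethyl and methyl groups. C5 is the end carbon of partner B and carries a methyl group and a fluorine. C8 is the central carbon of that molecule, with its own oxygen. Each molecule brings a carbon-carbon double bond and a carbon-oxygen double bond to the meeting. C5-C1 forms and C8-O7 forms. C5-C8 drops to a single bond, and so does C1-O7. The product carries a four-membered ring with a carbonyl group in it and an exocyclic double bond.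

The forecaster reasoned that C5-C1 would lead and would be clearly on its way to a single bond at the transition state. It reasoned that C8-O7 would lag and would stay long. The ethyl and methyl groups on partner A should push electron density into the ketene and make C1 less electrophilic. The fluorine on C5 should pull electron density from the attacking carbon and make it less nucleophilic. The forecaster concluded that both effects would raise the barrier relative to the unsubstituted ketenes. Bringing two molecules together should also carry a large entropy penalty. The forecaster pictured one bond past the midpoint and the other short of it. It concluded that the ring would still be open and that the transition state would be central.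

A chemist weighing this step wants three things from the calculation: how high the climb is, what the saddle point looks like, and where the electrons go. Before any of that, the two molecules can be looked at on their own, through their frontier orbitals. Partner A brings the HOMO of partner A at -5.9 eV at B3LYP-D3(BJ)/def2-SVP and the LUMO of partner A at -0.8 eV at B3LYP-D3(BJ)/def2-SVP. Partner B brings the HOMO of partner B at -6.2 eV at B3LYP-D3(BJ)/def2-SVP and the LUMO of partner B at -1.9 eV at B3LYP-D3(BJ)/def2-SVP. The gap from the HOMO of partner A to the LUMO of partner B at B3LYP-D3(BJ)/def2-SVP, 4.0 eV, is smaller than the gap from the HOMO of partner B to the LUMO of partner A at B3LYP-D3(BJ)/def2-SVP, 5.4 eV.

The next question is how steep the climb is. The level is ωB97M-V/def2-TZVP//B3LYP-D3(BJ)/def2-SVP in the gas phase and the energies are given in free energy (harmonic, 1 atm), unless something else is named; a barrier is counted from the separated molecules. On the geometries optimised at B3LYP-D3(BJ)/def2-SVP, the saddle point's and those of the minima on both sides, the barrier in free energy (harmonic, 1 atm) above the separated molecules in the gas phase comes to 27.3 kcal/mol at B3LYP-D3(BJ)/def2-SVP, 31.5 kcal/mol at B3LYP/6-31G(d), 31.4 kcal/mol at M06-2X/6-311+G(d,p), 30.3 kcal/mol at ωB97X-D/def2-SVP and 30.3 kcal/mol at ωB97M-V/def2-TZVP. The blind forecast of 33.0 kcal/mol for the barrier in free energy (harmonic, 1 atm) above the separated molecules at ωB97M-V/def2-TZVP//B3LYP-D3(BJ)/def2-SVP in the gas phase came out 2.7 kcal/mol too high. For the step as a whole the calculation has a -28.3 kcal/mol reaction energy in free energy (harmonic, 1 atm) between the separate, relaxed molecules of the two sides at ωB97M-V/def2-TZVP//B3LYP-D3(BJ)/def2-SVP in the gas phase.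

Now the saddle point itself. The path has a single stage, and the optimised structure has a single imaginary frequency of 404i cm-1. Of the stretching of the two forming bonds in the imaginary mode, C5-C1 makes up 62%, and of the stretching of the two forming bonds in the imaginary mode, C8-O7 makes up 38%.

Each new bond can be held against its length in the product. Take the carbon-carbon bond. Its yardstick is a C5-C1 distance of 1.52 Å at the product end of the path. The saddle point has a C5-C1 distance of 2.03 Å at the transition state. The forecast of 2.05 Å for C5-C1 came out 0.02 Å too long, which counts as a hit. Now the carbon-oxygen bond. Its yardstick is a C8-O7 distance of 1.38 Å at the product end of the path, and the saddle point has a C8-O7 distance of 2.26 Å at the transition state. The forecast of 2.45 Å for C8-O7 came out 0.19 Å too long.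

The electrons come next. Bond orders are Wiberg bond orders in the IAO basis and charges are IAO charges, at B3LYP-D3(BJ)/def2-SVP. Partner A has taken up 0.25 e of charge at the transition state, and partner B has given up 0.25 e of charge at the transition state. On partner A the pair for the central carbon is C1 with a charge of 0.40 e at the reactant end of the path and C1 with a charge of 0.29 e at the transition state. The pair for its oxygen is O7 with a charge of -0.30 e at the reactant end of the path and O7 with a charge of -0.45 e at the transition state. On partner B the pair for the end carbon is C5 with a charge of 0.09 e at the reactant end of the path and C5 with a charge of 0.16 e at the transition state. The pair for its central carbon is C8 with a charge of 0.38 e at the reactant end of the path and C8 with a charge of 0.47 e at the transition state.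

Last comes the bonding itself, counted in bond orders. The bond order of C5-C1 at the transition state, 0.36, is larger than that of C8-O7, 0.16. The two bonds drawn double in the ketenes appear as C5-C8 with a bond order of 1.29 at the transition state and C1-O7 with a bond order of 1.57. C5-C1 has made 37% of its change in bond order, and C8-O7 has made 15% of its change in bond order. By this measure, the guess that one bond would be past the midpoint does not hold. The two forming bonds have made 26% of their change in bond order on average, and the saddle point has a synchronicity of 0.58 at the transition state. As for where the saddle point stands along the path, the blind forecast that the transition state would be central does not hold: the saddle point is early.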